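Reacting atoms first, as drawn in `Clc1ccc([C:8]#[N+:6][S-:3])cc1.COC[C:7]#[CH:1]>>COC[c:7]1[c:8](-c2ccc(Cl)cc2)[n:6][s:3][cH:1]1`: C8 carries a para-chlorophenyl ring, C7 carries a methoxymethyl group, and C1 carries just a hydrogen. The step drawn here, read from left to right, is a 1,3-dipolar cycloaddition of a nitrile sulfide to an alkyne. The left-hand molecule is the nitrile sulfide `[S-:3][N+:6]#[C:8]c1ccc(Cl)cc1`, a chain of three atoms, C8, N6 and S3, attached to the aryl ring through C8. Formal charges are drawn on that chain: plus on N6, minus on S3. C8-N6 is drawn as a triple bond, and the sulfur is attached to N6 and to nothing else. The partner is the terminal alkyne `[CH:1]#[C:7]COC`, methyl propargyl ether: C7-C1 is drawn as a triple bond, a methylene links C7 to the ether oxygen, and that oxygen bears a methyl. Two bonds form. C8-C7 joins the aryl-bearing carbon of the nitrile sulfide to the substituted alkyne carbon, and S3-C1 joins the sulfur to the terminal alkyne carbon. N6 takes no new partner. Neither C8-N6 nor C7-C1 stays triple on the right: both are bonds of the new ring there. The aryl ring, its chlorine and the ether chain have no bond that changes. The product is an isothiazole, with a new five-membered ring of three carbons, one nitrogen and one sulfur, and with no formal charges drawn. In it C8 bears the para-chlorophenyl ring, C7 bears the methoxymethyl group, and C1 keeps its hydrogen and now has S3 as a neighbour. The geometries come from B3LYP-D3(BJ)/def2-SVP; the barriers, electronic energies in the gas phase, count from the separated molecules. Between M06-2X/def2-TZVP and ωB97M-V/def2-TZVP this step's barrier moves by -2.3 kcal/mol: from 12.7 kcal/mol to 10.4 kcal/mol. In its class, 298 steps computed alike, the same change comes to -1.8 kcal/mol in the median and to between -2.5 kcal/mol and -1.2 kcal/mol in eight of ten: this step lies inside that span. Add the class's median to a barrier at M06-2X/def2-TZVP: in eight of ten or more of these steps the sum lay within 0.7 kcal/mol of the barrier at ωB97M-V/def2-TZVP; on a next step of the class allow for as much. For this step too the sum came within the allowance: 10.9 kcal/mol, 0.5 kcal/mol from its barrier at ωB97M-V/def2-TZVP.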